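Notes to self on the methoxy shift in `C[O:4][C:6](=[O:7])[C:2](N)=[C:8](N)N`, which gives `C[O:4][C:8](N)(N)[C:2](N)=[C:6]=[O:7]`.

What the drawings show. O4 is the ester oxygen: it carries a methyl group and is bonded to C6, the carbonyl carbon, which is double-bonded to O7. C6 is attached to C2, which bears one amino group. C2 is double-bonded to C8, and C8 bears two amino groups. In the product O4, still with its methyl, stands on C8, so C8 now has four single bonds: to O4, to two amino nitrogens and to C2. C6 is left with two neighbours only, C2 and O7, each drawn with a double bond.

Bond bookkeeping. C8-O4 forms. C6-O4 breaks. C2-C8 drops to a single bond. C6-C2 rises to a double bond. The reacting atoms O4, C6, C2 and C8 close a ring of four atoms at the transition state, with the methoxy oxygen passing from one end of the three-carbon chain to the other.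

Questions to carry along the path. Where do O4, C6 and C8 stand at the start of the stretch in which the bonds change, and what is the energy there? Where in that stretch does the transition state lie? Is there a minimum on the way? How high is the barrier?

Conventions, once: the level is B3LYP-D3(BJ)/def2-SVP in the gas phase and the energies are given in electronic energy, unless something else is named; a barrier is counted from the minimum at the reactant end of the path; bond orders are Wiberg bond orders in the IAO basis and charges are IAO charges.

Start of the stretch, eyes on the two distances from O4. The calculation gives that at 1% of the stretch of the path in which the bonds change the electronic energy at B3LYP-D3(BJ)/def2-SVP in the gas phase is 33.7 kcal/mol above the minimum at the reactant end of the path, with C8-O4 at 2.55 Å (bond order 0.02), C6-O4 at 1.42 Å (0.89).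

Next thing to look for is the top of the path and the same two contacts of O4 there. According to the calculation, the transition state comes at 72% of the stretch of the path in which the bonds change. At that place, at 72% of the stretch of the path in which the bonds change the electronic energy at B3LYP-D3(BJ)/def2-SVP in the gas phase is 56.0 kcal/mol above the minimum at the reactant end of the path, with C8-O4 at 1.75 Å (bond order 0.51), C6-O4 at 1.90 Å (0.34).

How does that position count against the bond changes overall? In the calculation, judged by how far the bond changes have come, the transition state is late.

For each of the two bonds to O4 there is also a midpoint of its own change. The calculation finds that C6-O4 reaches half of its change at 63% of the stretch of the path in which the bonds change, and that C8-O4 reaches half of its change at 68% of that stretch.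

On the question of a minimum along the way, the calculation finds that the path runs in two stages through a single transition state, with no minimum between them.

Last question, the height. For the methoxy shift the calculation gives a 56.0 kcal/mol barrier in electronic energy above the minimum at the reactant end of the path at B3LYP-D3(BJ)/def2-SVP in the gas phase. A second energy evaluation on the same geometries gives a 54.5 kcal/mol barrier in electronic energy above the minimum at the reactant end of the path at ωB97M-V/def2-TZVP//B3LYP-D3(BJ)/def2-SVP in the gas phase.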